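`COC/[N:7]=[C:3](\C)[O:1][C:6](C)=O>>COC[N:7]([C:3](C)=[O:1])[C:6](C)=O`

`COC(=O)c1ccc(/[N:7]=[C:3](\C)[O:1][C:6](C)=O)cc1>>COC(=O)c1ccc([N:7]([C:3](C)=[O:1])[C:6](C)=O)cc1`

Each of the two reactions drawn here, read from left to right, is a Mumm rearrangement.

The working end of the molecule stays the same in both reactions. C3 carries a methyl group, has a double bond to N7 and a single bond to O1. O1 in turn carries an acetyl group, and C6 is the carbonyl carbon of that acetyl group. In both reactions the acetyl group leaves oxygen and ends up on nitrogen: the new bond N7-C6 forms and O1-C6 breaks. As drawn, C3-O1 rises to a double bond and C3-N7 drops to a single bond.

The one group that changes sits directly on N7, an atom that gains a bond. In the methoxymethyl member, N7 is joined to a methylene carbon, and that carbon bears a methoxy group. In the 4-(methoxycarbonyl)phenyl member, N7 is joined directly to a benzene ring, and a methoxycarbonyl group stands on the ring carbon opposite N7. The drawing changes no bond inside either of these groups.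

The products are imides. In the methoxymethyl member, N7 ends up holding the methoxymethyl group and two acetyl groups, one built on C3 and one on C6. The 4-(methoxycarbonyl)phenyl member gives the matching imide, with its aryl group on N7 beside the same two acetyl groups.

Gaps of 1.0 kcal/mol or less are left uncalled; the level B3LYP-D3(BJ)/def2-SVP and the gas phase apply to every barrier here; the two barriers have the same kind of zero: the reactant at its lowest located minimum; both kinds of energy rest on the geometries computed at B3LYP-D3(BJ)/def2-SVP, and the harmonic frequencies are computed there too; a free energy here means 298.15 K and an ideal gas at 1 atm for every molecule.

The barriers in electronic energy are 16.4 kcal/mol for the methoxymethyl member and 17.8 kcal/mol for the 4-(methoxycarbonyl)phenyl member: the two lie 1.4 kcal/mol apart, and the methoxymethyl member has the lower barrier.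

For the methoxymethyl member the barrier in free energy is 17.1 kcal/mol, for the 4-(methoxycarbonyl)phenyl member it is 18.5 kcal/mol; between the two lies a gap of 1.4 kcal/mol, the methoxymethyl member being the lower.

The methoxymethyl member's barrier moves by +0.7 kcal/mol from electronic energy to free energy, the 4-(methoxycarbonyl)phenyl member's by +0.7 kcal/mol; the gap, the 4-(methoxycarbonyl)phenyl member's barrier less the methoxymethyl member's, stays at +1.4 kcal/mol: unchanged to the tenth.

For the 141 pairs counted in this class, which 117 reactions make up, the same change of the kind of energy moves a barrier by 0.3 kcal/mol in the median and a pair's gap by 0.3 kcal/mol, sizes without sign; eight of ten gaps move by 0.6 kcal/mol or less; among the 74 pairs with a called gap in electronic energy the order is the same in free energy for 69, the other way round for none and too close to call for 5; the count takes in this pair too.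

For a further pair of this class, take the gap in electronic energy as the estimate of the gap in free energy, usually to within 0.6 kcal/mol; a single barrier moves no further here than a gap: 0.3 kcal/mol in the median against 0.3 kcal/mol; what is counted is what the change of the kind of energy does to a pair's gap, not the error of the harmonic treatment.

For this pair the gap's move is 0.0 kcal/mol: within the 0.6 kcal/mol that covers eight cases of ten; the order of the two holds, with the methoxymethyl member the lower in electronic energy as in free energy.

How often such an estimate holds was counted on some computed cases of the class; for further cases it may hold less often.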